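Notes to self on water loss from `[CH:7]([OH:5])([OH:6])[OH:3]`. Start with what is drawn. C7 carries four things: the hydrogen H7 and three hydroxyl groups, with oxygens O3, O5 and O6. The products are `[H]/[O+:5]=[C-:7]\[OH:3]` and water, `[OH2:6]`. The water is built from H7 and the hydroxyl group on O6, and both of them sat on the same carbon. Bookkeeping: O6-H7 forms, C7-H7 breaks, C7-O6 breaks. C7 keeps only the hydroxyl groups on O3 and O5, and the drawing gives it a formal negative charge next to a positive O5. The reacting atoms C7, H7 and O6 make a ring of three atoms at the transition state.

What would one guess from the structures alone? The forecaster reasoned that stretching the bond from C7 to O6 would put positive charge on C7. It expected the lone pairs on O3 and O5 to stabilise that charge, so that loosening this bond should be the cheap part. Moving H7 off carbon was expected to be the costly part, so the forecaster thought the new bond from O6 to H7 would come only once the carbon-oxygen bond had largely gone. The forecaster pictured a path in two stages through a single saddle, with heterolysis and then hydrogen transfer. The forecaster judged that the products would lie high above the reactant, so it expected a late transition state. For the barrier, it reasoned that the height should exceed the cost of the reaction plus the price of the hydrogen shift, while the two remaining hydroxyl groups would keep it affordable.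

Now along the path. Conventions, once: the level is B3LYP-D3(BJ)/def2-SVP in the gas phase and the energies are given in electronic energy, unless something else is named; a barrier is counted from the minimum at the reactant end of the path. Also, the bond orders are of Wiberg's kind, in the IAO basis.

Near the reactant end the thing to check is where the three atoms of the ring stand and what the energy is there: at 6% of the stretch of the path in which the bonds change the electronic energy at B3LYP-D3(BJ)/def2-SVP in the gas phase is 30.3 kcal/mol above the minimum at the reactant end of the path, with O6-H7 at 2.15 Å (bond order 0.01), C7-H7 at 1.10 Å (0.91), C7-O6 at 1.77 Å (0.76).

Next, look at the top of the profile and at the same three bonds again, with an eye on H7 between its two partners. The calculation gives the following geometry there: at 54% of that stretch the energy is 69.6 kcal/mol, with O6-H7 at 1.34 Å (bond order 0.28), C7-H7 at 1.20 Å (0.62), C7-O6 at 2.03 Å (0.49). As for the location of the saddle, the transition state comes at 54% of the stretch of the path in which the bonds change.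

How far is each bond at that point? For the two bonds to C7, at the transition state, C7-H7 is less advanced than C7-O6. For the two bonds to H7, at the transition state, C7-H7 and O6-H7 are about equally far along.

On the sequence along the whole path: the blind forecast that C7-O6 would change before O6-H7 along the path has the numbers leaning in its favour: they put C7-O6 ahead, though not by enough on every measure for a firm call. On the shape of the path: the forecast that the path would run in two stages does not hold: the path runs in one stage. On the position of the saddle: the forecast that the transition state would be late does not hold: judged by how far the bond changes have come, the transition state is early.

Last, the height. From the path itself the calculation gives a 69.6 kcal/mol barrier in electronic energy above the minimum at the reactant end of the path at B3LYP-D3(BJ)/def2-SVP in the gas phase. A single-point energy on the same geometries gives a 73.1 kcal/mol barrier in electronic energy above the minimum at the reactant end of the path at ωB97M-V/def2-TZVP//B3LYP-D3(BJ)/def2-SVP in the gas phase. On the height, the blind forecast of 58.0 kcal/mol for the barrier in electronic energy above the minimum at the reactant end of the path at B3LYP-D3(BJ)/def2-SVP in the gas phase came out 11.6 kcal/mol too low.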